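One bond has to be made and one double bond given up in `O=CC1(C=O)CC[C:7](=[O+:3][O-:9])CC1>>O=CC1(C=O)CC[C:7]2(CC1)[O:3][O:9]2`: C7-O9 forms, and C7-O3 drops to a single bond. In the reactant, O3 carries the formal positive charge and O9 the formal negative charge, and O9 is bonded to O3 alone. The ring carbon opposite C7 bears two formyl groups, and these stand outside the bonds that change. The product holds a three-membered ring of one carbon and two oxygens, and it shares that carbon with the six-membered ring. The step drawn here, read from left to right, is a closure of a carbonyl oxide to a dioxirane.

The saddle point and the minima on both sides were optimised at B3LYP-D3(BJ)/def2-SVP, and every other level in this discussion is a single point on those structures. How high is the barrier at the level of the geometry? What do the other levels give for this one saddle point, and how large is each shift? What follows is electronic energy at B3LYP-D3(BJ)/def2-SVP in the gas phase, with each barrier counted from the reactant at its lowest located minimum, wherever nothing else is named. The optimised structures themselves yield a barrier that comes to 23.6 kcal/mol in electronic energy above the reactant at its lowest located minimum at B3LYP-D3(BJ)/def2-SVP in the gas phase.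

The single points can be taken one functional after another. The calculation arrives at a barrier that comes to 24.0 kcal/mol in electronic energy above the reactant at its lowest located minimum at M06-2X/6-31G(d)//B3LYP-D3(BJ)/def2-SVP in the gas phase. With the same functional and another basis set comes a barrier that comes to 23.3 kcal/mol in electronic energy above the reactant at its lowest located minimum at M06-2X/def2-TZVP//B3LYP-D3(BJ)/def2-SVP in the gas phase. A different functional brings a barrier that comes to 25.0 kcal/mol in electronic energy above the reactant at its lowest located minimum at PBE0-D3(BJ)/def2-SVP//B3LYP-D3(BJ)/def2-SVP in the gas phase. The two remaining levels return a barrier that comes to 24.6 kcal/mol in electronic energy above the reactant at its lowest located minimum at ωB97X-D/def2-SVP//B3LYP-D3(BJ)/def2-SVP in the gas phase and a barrier that comes to 20.6 kcal/mol in electronic energy above the reactant at its lowest located minimum at ωB97M-V/def2-TZVP//B3LYP-D3(BJ)/def2-SVP in the gas phase.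

Now the energy of the step as a whole, from the reactant to the product. The level of the geometry has a reaction energy of -21.6 kcal/mol in electronic energy between the reactant and the product, each at its lowest located minimum at B3LYP-D3(BJ)/def2-SVP in the gas phase. The single points, in the same order, begin with a reaction energy of -30.4 kcal/mol in electronic energy between the reactant and the product, each at its lowest located minimum at M06-2X/6-31G(d)//B3LYP-D3(BJ)/def2-SVP in the gas phase. Then comes a reaction energy of -27.9 kcal/mol in electronic energy between the reactant and the product, each at its lowest located minimum at M06-2X/def2-TZVP//B3LYP-D3(BJ)/def2-SVP in the gas phase. The third single point delivers a reaction energy of -24.6 kcal/mol in electronic energy between the reactant and the product, each at its lowest located minimum at PBE0-D3(BJ)/def2-SVP//B3LYP-D3(BJ)/def2-SVP in the gas phase. The calculation closes the series with a reaction energy of -25.9 kcal/mol in electronic energy between the reactant and the product, each at its lowest located minimum at ωB97X-D/def2-SVP//B3LYP-D3(BJ)/def2-SVP in the gas phase and a reaction energy of -26.5 kcal/mol in electronic energy between the reactant and the product, each at its lowest located minimum at ωB97M-V/def2-TZVP//B3LYP-D3(BJ)/def2-SVP in the gas phase.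

This discussion concerns these levels and this saddle point alone, and which number is right stays open. What remains is the barrier at each single point, set against the level of the geometry. Taking the levels in the same order, in electronic energy in the gas phase, the change from B3LYP-D3(BJ)/def2-SVP to M06-2X/6-31G(d)//B3LYP-D3(BJ)/def2-SVP moves the barrier, counted from the reactant at its lowest located minimum, by 0.4 kcal/mol: the two values count as about the same. With the basis set exchanged, in electronic energy in the gas phase, the change from B3LYP-D3(BJ)/def2-SVP to M06-2X/def2-TZVP//B3LYP-D3(BJ)/def2-SVP moves the barrier, counted from the reactant at its lowest located minimum, by 0.3 kcal/mol: the two values count as about the same. For the next functional, in electronic energy in the gas phase, the change from B3LYP-D3(BJ)/def2-SVP to PBE0-D3(BJ)/def2-SVP//B3LYP-D3(BJ)/def2-SVP raises the barrier, counted from the reactant at its lowest located minimum, by 1.4 kcal/mol. Finally, in electronic energy in the gas phase, the change from B3LYP-D3(BJ)/def2-SVP to ωB97M-V/def2-TZVP//B3LYP-D3(BJ)/def2-SVP lowers the barrier, counted from the reactant at its lowest located minimum, by 3.0 kcal/mol.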